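`C/[C:2](N)=[CH:4]\C[N:7]=[C:8]=O`

Two bonds have to be made: C2-C8 forms and C4-N7 forms. Nothing on the list of changes is cut outright. The double bond C2-C4 drops to a single bond, and the double bond N7-C8 drops to a single bond as well.

The starting material is `C/[C:2](N)=[CH:4]\C[N:7]=[C:8]=O`. It is an open chain. C2 carries a methyl group and an amino group and is doubly bonded to C4. One methylene group links C4 to N7, the nitrogen of the isocyanate group, and C8 is the carbon of that group, doubly bonded to oxygen. The product is `C[C:2]1(N)[C:8](=O)[N:7]2C[CH:4]21`. As drawn it holds two small rings that share the C4-N7 bond. One ring has three members: N7, the methylene carbon and C4. The other has four members: C2, C8, N7 and C4, with C8 now a carbonyl carbon next to nitrogen. At the saddle point the reacting atoms form a ring of four atoms.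

The saddle point and the minima on both sides of it were optimised at B3LYP-D3(BJ)/def2-SVP in the gas phase. Every other level is a single point on those geometries.

As somebody who makes compounds, I put three plain questions to such a result. How high is the climb out of the open chain? What does the bicyclic product cost against the chain? How much does each answer move when the level is changed?

A word on conventions comes before any value: energies are given in electronic energy at B3LYP-D3(BJ)/def2-SVP in the gas phase, unless something else is named, and a barrier is counted from the minimum at the reactant end of the path.

Now the climb. According to the calculation, on the geometries optimised at B3LYP-D3(BJ)/def2-SVP, the saddle point's and those of the minima on both sides, the barrier in electronic energy above the minimum at the reactant end of the path in the gas phase comes to 60.8 kcal/mol at B3LYP-D3(BJ)/def2-SVP, 61.9 kcal/mol at B3LYP/def2-SVP, 60.7 kcal/mol at M06-2X/def2-TZVP and 57.5 kcal/mol at ωB97M-V/def2-TZVP.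

Next, the energy of the product against the chain. The geometry's own level finds a reaction energy of 41.0 kcal/mol in electronic energy between the minima at the two ends of the path at B3LYP-D3(BJ)/def2-SVP in the gas phase. With the dispersion term left out there is a reaction energy of 41.5 kcal/mol in electronic energy between the minima at the two ends of the path at B3LYP/def2-SVP//B3LYP-D3(BJ)/def2-SVP in the gas phase. The third level in the row returns a reaction energy of 34.1 kcal/mol in electronic energy between the minima at the two ends of the path at M06-2X/def2-TZVP//B3LYP-D3(BJ)/def2-SVP in the gas phase. The fourth yields a reaction energy of 32.3 kcal/mol in electronic energy between the minima at the two ends of the path at ωB97M-V/def2-TZVP//B3LYP-D3(BJ)/def2-SVP in the gas phase.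

What remains is the shift of the climb against the geometry's own level, in the same order of levels. For the third level, in electronic energy in the gas phase, the change from B3LYP-D3(BJ)/def2-SVP to M06-2X/def2-TZVP//B3LYP-D3(BJ)/def2-SVP moves the barrier, counted from the minimum at the reactant end of the path, by 0.1 kcal/mol, which counts as about the same. For the fourth, in electronic energy in the gas phase, the change from B3LYP-D3(BJ)/def2-SVP to ωB97M-V/def2-TZVP//B3LYP-D3(BJ)/def2-SVP lowers the barrier, counted from the minimum at the reactant end of the path, by 3.3 kcal/mol.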